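`C[C:2]1=[C:7](C)[C@@H:6](C)[C:5]1=O>>C[C:2](/[C:7](C)=[CH:6]/C)=[C:5]=O`

`C[C:2]1=[C:7](C)[C@@H:6](F)[C:5]1=O>>C[C:2](/[C:7](C)=[CH:6]/F)=[C:5]=O`

Each of the two reactions drawn here, read from left to right, is an electrocyclic ring opening of a cyclobutenone to a vinylketene.

One group separates the two structures: the methyl member carries a methyl group on C6, and the fluoro member carries a fluoro group there. Each reactant is a four-membered carbon ring bearing a ketone. In the ring, C5 is the ketone carbon, and C2 and C7 share the ring double bond, each with a methyl group of its own. C6 also bears a hydrogen and is a stereocentre. In both members, C5-C6 breaks. C5-C2 rises to a double bond, C7-C6 rises to a double bond, and C2-C7 drops to a single bond. The changed group sits directly on C6, an atom that loses a bond. Each product is an open-chain vinylketene: C5 holds the oxygen and is double-bonded to C2, and C6 is now the alkene end, bearing a hydrogen and the changed group.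

Electronic energy and the level B3LYP-D3(BJ)/def2-SVP hold for every barrier here; at 1.0 kcal/mol or less a gap counts as too close to call; a barrier means, for both members, the height above the reactant at its lowest located minimum; the energies in both media rest on the geometries optimised in the gas phase.

The methyl member's barrier stands at 27.7 kcal/mol and the fluoro member's at 25.0 kcal/mol in the gas phase; the gap is 2.7 kcal/mol, and the lower barrier is the fluoro member's.

In a conductor-like polarizable continuum model of acetonitrile one finds a barrier of 29.2 kcal/mol for the methyl member and of 26.9 kcal/mol for the fluoro member; the gap is 2.3 kcal/mol, and the lower barrier is the fluoro member's.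

Going from the gas phase to the conductor-like model of acetonitrile, the barrier of the methyl member moves by +1.5 kcal/mol, that of the fluoro member by +1.9 kcal/mol; with its sign, as the fluoro member's barrier less the methyl member's, the gap reads -2.7 kcal/mol and then -2.3 kcal/mol: a move of 0.4 kcal/mol.

Taking the counted pairs of the class together, 350 pairs of 307 reactions, 1.4 kcal/mol is the median size of a barrier's move and 0.4 kcal/mol that of a gap's; eight of ten gaps move by 0.7 kcal/mol or less; where the gap is called in the gas phase, in 237 pairs, the order holds in the conductor-like model of acetonitrile in 213, turns in none and is too close to call in 24; the count holds this pair too.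

Turning to a further pair of the class, what the gap is in the gas phase serves as the estimate in the conductor-like model of acetonitrile, and 0.7 kcal/mol is what eight of ten keep within; a single barrier is another matter: its median move, 1.4 kcal/mol, is at least twice the gap's, 0.4 kcal/mol; what is counted is how the change of medium carries through a pair, not the error of the continuum model.

This pair's own move of the gap, 0.4 kcal/mol, lies within the 0.7 kcal/mol of eight in ten; the fluoro member has the lower barrier in the gas phase and in the conductor-like model of acetonitrile alike: the order holds.

How often such an estimate holds was counted on some computed cases of the class; for further cases it may hold less often.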